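`O=Cc1ccc([C:3]#[N+:2][S-:1])cc1.C[CH:8]=[CH2:5]`

I start with what the drawing gives me. C3 carries an aryl ring, and that ring bears a formyl group at the para position. C3 is bonded to N2, and N2 to the terminal sulfur S1. In the alkene, C8 carries a methyl group and C5 is a bare methylene end. Here is the whole step: `O=Cc1ccc([C:3]#[N+:2][S-:1])cc1.C[CH:8]=[CH2:5]>>C[C@H:8]1[S:1][N:2]=[C:3](c2ccc(C=O)cc2)[CH2:5]1`. I read the changes off it. C3-C5 forms. S1-C8 forms. C5-C8 drops to a single bond, and N2-C3 drops from a triple to a double bond. The product is a five-membered ring.

The step drawn here, read from left to right, is a 1,3-dipolar cycloaddition of a nitrile sulfide to an alkene.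

What should the climb cost? The forecaster reasoned that the weakly bound sulfur end made this dipole reactive. The formyl group should pull electron density from the dipole and make it more electrophilic toward the alkene. The forecaster judged that the electronic help of the methyl group would offset its cost. The forecaster concluded that the barrier should be low. The forecaster expected a downhill reaction because two pi bonds are traded for a new carbon-carbon bond and a new carbon-sulfur bond. It reasoned that the carbon-sulfur bond would give less than a carbon-oxygen bond.

Now I need a real number. The level is ωB97M-V/def2-TZVP//B3LYP-D3(BJ)/def2-SVP in the gas phase and the energies are given in electronic energy, unless something else is named; a barrier is counted from the separated molecules. The calculation gives a 9.0 kcal/mol barrier in electronic energy above the separated molecules at ωB97M-V/def2-TZVP//B3LYP-D3(BJ)/def2-SVP in the gas phase. The blind forecast of 10.0 kcal/mol for the barrier in electronic energy above the separated molecules at ωB97M-V/def2-TZVP//B3LYP-D3(BJ)/def2-SVP in the gas phase lies 1.0 kcal/mol over the calculated value and counts as a hit.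

That is only one way to quote this saddle point. I go through the kinds of energy one at a time. Zero-point energy is the vibrational energy that a molecule keeps even at absolute zero. With that term included, I have a 10.1 kcal/mol barrier in electronic energy with zero-point energy above the separated molecules at ωB97M-V/def2-TZVP//B3LYP-D3(BJ)/def2-SVP in the gas phase. Thermal terms come next, and I write down a 9.6 kcal/mol barrier in enthalpy above the separated molecules at ωB97M-V/def2-TZVP//B3LYP-D3(BJ)/def2-SVP in the gas phase. Now free energy. The harmonic treatment brings a 22.1 kcal/mol barrier in free energy (harmonic, 1 atm) above the separated molecules at ωB97M-V/def2-TZVP//B3LYP-D3(BJ)/def2-SVP in the gas phase. The low modes come next, with a 22.6 kcal/mol barrier in free energy (low modes after Grimme, 1 atm) above the separated molecules at ωB97M-V/def2-TZVP//B3LYP-D3(BJ)/def2-SVP in the gas phase. I change the standard state and go back to the harmonic modes, and the calculation has a 20.2 kcal/mol barrier in free energy (harmonic, 1 M) above the separated molecules at ωB97M-V/def2-TZVP//B3LYP-D3(BJ)/def2-SVP in the gas phase. Both changes at once bring a 20.7 kcal/mol barrier in free energy (low modes after Grimme, 1 M) above the separated molecules at ωB97M-V/def2-TZVP//B3LYP-D3(BJ)/def2-SVP in the gas phase.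

Next I freeze the structures and swap only the method. With the saddle point and the minima on both sides kept as optimised at B3LYP-D3(BJ)/def2-SVP, the barrier in electronic energy above the separated molecules in the gas phase comes to 4.5 kcal/mol at B3LYP-D3(BJ)/def2-SVP, 12.2 kcal/mol at B3LYP/6-31G(d), 8.3 kcal/mol at M06-2X/6-31G(d) and 9.0 kcal/mol at ωB97M-V/def2-TZVP. I note the shifts against the level of the geometries. Going from B3LYP-D3(BJ)/def2-SVP to B3LYP/6-31G(d)//B3LYP-D3(BJ)/def2-SVP, in electronic energy in the gas phase, raises the barrier, counted from the separated molecules, by 7.7 kcal/mol. Likewise, going from B3LYP-D3(BJ)/def2-SVP to M06-2X/6-31G(d)//B3LYP-D3(BJ)/def2-SVP, in electronic energy in the gas phase, raises the barrier, counted from the separated molecules, by 3.8 kcal/mol.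

Where does the step lead? The path ends at a reaction energy of -49.1 kcal/mol in electronic energy between the minima at the two ends of the path at ωB97M-V/def2-TZVP//B3LYP-D3(BJ)/def2-SVP in the gas phase. I also note a reaction energy of -39.7 kcal/mol in electronic energy between the minima at the two ends of the path at B3LYP-D3(BJ)/def2-SVP in the gas phase. That leaves a reaction energy of -54.0 kcal/mol in electronic energy between the separate, relaxed molecules of the two sides at ωB97M-V/def2-TZVP//B3LYP-D3(BJ)/def2-SVP in the gas phase. The blind forecast of -47.0 kcal/mol for the reaction energy in electronic energy between the separate, relaxed molecules of the two sides at ωB97M-V/def2-TZVP//B3LYP-D3(BJ)/def2-SVP in the gas phase lies 7.0 kcal/mol over the calculated value.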